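Student: In `[H]/N=[CH:1]\[CH2:8][C:2](O)=[O:6]>>[H]/N=[CH:1]\[O:6][C:2](O)=[CH2:8]`, where along the path does the top lie, and how high is it?

Start with what is drawn. The reactant `[H]/N=[CH:1]\[CH2:8][C:2](=[O:6])O` has an imine carbon, C1, which carries one hydrogen and is doubly bonded to a nitrogen that bears a hydrogen of its own. C1 is joined to the methylene carbon C8, and C8 is joined to C2, the carbon of the carboxylic acid group. C2 carries a hydroxyl group and the doubly bonded oxygen O6. In the product `[H]/N=[CH:1]\[O:6][C:2](=[CH2:8])O` the imine carbon stands on O6. C1-O6 forms. C8-C1 breaks. C8-C2 rises to a double bond, and C2-O6 drops to a single bond. The imine group thus moves from one end of the three-atom unit C8, C2, O6 to the other end, and the reacting atoms form a ring of four atoms at the transition state.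

What would one expect from the structures alone? The forecaster reasoned that a carbon group migrating through a four-membered array should face a large barrier. It reasoned that the imine carbon would be electrophilic, so that a lone pair of the carbonyl oxygen could begin to add to it, while the nitrogen could take up charge as the carbon-carbon bond lengthens. The forecaster concluded that this help should soften the cost somewhat. From the same argument it expected the carbon-oxygen bond to be made first and the carbon-carbon bond to give way only afterwards. The forecaster pictured one saddle point with an addition stage that would precede a fragmentation stage. The forecaster thought the product, an enol-type species, should lie above the acid in energy, and it expected the top of the path to come late for that reason.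

Now follow the path. Two conventions are needed. For the energies, unless something else is named, an energy here is an electronic energy at B3LYP-D3(BJ)/def2-SVP in the gas phase, and a barrier is counted from the minimum at the reactant end of the path. For the bonds, the bond orders are of Wiberg's kind, in the IAO basis.

Look at the two distances around C1 near the start: at 1% of the stretch of the path in which the bonds change the electronic energy at B3LYP-D3(BJ)/def2-SVP in the gas phase is 20.1 kcal/mol above the minimum at the reactant end of the path, with C1-O6 at 2.32 Å (bond order 0.04), C8-C1 at 1.63 Å (0.93). Next, ask how high the path goes. The calculation finds a barrier of 72.1 kcal/mol in electronic energy above the minimum at the reactant end of the path at B3LYP-D3(BJ)/def2-SVP in the gas phase. On the same geometries the second method gives a barrier of 75.1 kcal/mol in electronic energy above the minimum at the reactant end of the path at ωB97M-V/def2-TZVP//B3LYP-D3(BJ)/def2-SVP in the gas phase. On the height, then: the blind forecast of 52.0 kcal/mol for the barrier in electronic energy above the minimum at the reactant end of the path at B3LYP-D3(BJ)/def2-SVP in the gas phase was 20.1 kcal/mol too low.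

Where is that top? The transition state comes at 59% of the stretch of the path in which the bonds change. The blind forecast that the transition state would be late does not hold: judged by how far the bond changes have come, the transition state is central.

Beyond the top, look at the same two distances again, on the product side: at 77% of the stretch of the path in which the bonds change the electronic energy at B3LYP-D3(BJ)/def2-SVP in the gas phase is 61.0 kcal/mol above the minimum at the reactant end of the path, with C1-O6 at 1.66 Å (bond order 0.69), C8-C1 at 2.34 Å (0.10).

That leaves the manner in which the bonds change. The blind forecast that the path would run in two stages does not hold: along the path the bonds change in one stage. As for the sequence of the two bonds at C1, the forecast that C1-O6 would change before C8-C1 along the path is one that the numbers lean against: the bond orders beyond the top put C8-C1 ahead, though it does not lead by enough on every measure for a firm call.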